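Bonds to make and break in `C[NH:3][C@H:4](N)[C@@H:8](C)[O:6]O>>C[NH:3][C@@H:8](C)[C@H:4](N)[O:6]O`: C8-N3 and C4-O6 form, C8-O6 and C4-N3 break. The steps of one class all share one pattern of changing bonds between the same elements; in this step a carbon-nitrogen bond forms, a carbon-oxygen bond forms, a carbon-nitrogen bond breaks and a carbon-oxygen bond breaks; the members are steps that start from one molecule, taken from two public data sets and computed anew. The sorting looks at the changing bonds and at which of them share an atom, at nothing beyond in the molecule; the members hold up to 10 non-hydrogen atoms. The reactant is an open chain built on two neighbouring carbons, C4 and C8. C4 carries three things besides C8: a hydrogen, an amino group and N3, the nitrogen of a methylamino group. C8 carries a hydrogen, a methyl group and O6, the inner oxygen of a hydroperoxy group. N3 has one hydrogen and one methyl group of its own, and O6 is bonded on to the terminal hydroxyl oxygen, which carries no label. Both C4 and C8 are stereocentres as drawn. Neither N3 nor O6 bears a formal charge, and the reactant has no ring and no multiple bond. At the saddle point N3, C4, O6 and C8 form a ring of four atoms. The product has C8-N3 and C4-O6 as its new bonds: C8 now bears the methylamino nitrogen beside its methyl group, and C4 bears the hydroperoxy group beside its amino group. Both barriers are electronic energies in the gas phase, counted from the minimum at the reactant end of the path, on geometries from B3LYP-D3(BJ)/def2-SVP. At M06-2X/def2-TZVP this step's barrier is 65.9 kcal/mol, at ωB97M-V/def2-TZVP 65.3 kcal/mol: a move by -0.6 kcal/mol. The class's own record, 107 steps computed alike: a median move of -2.1 kcal/mol, eight of ten from -3.6 kcal/mol to -0.8 kcal/mol: this step lies over the upper end of that span. What carries over to a next step computed alike is the barrier at M06-2X/def2-TZVP plus the class's median, with an allowance of 1.5 kcal/mol, as an estimate of the barrier at ωB97M-V/def2-TZVP: in the class itself that held for eight of ten or more of the steps. With nothing added this step's barriers at M06-2X/def2-TZVP and at ωB97M-V/def2-TZVP lie 0.6 kcal/mol apart; adding the median gives 63.8 kcal/mol and leaves 1.5 kcal/mol: within the allowance; for this one step adding the median widens the miss; the allowance is the longer of the span's two sides from the median, so a step beyond the end nearer the median can still lie within the allowance. This step is itself among the 107 steps counted.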